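Take the drawing as it stands: `C[N+:1]([B-:4](F)(F)[CH2:6][C:9](c1ccc(F)cc1)=[CH2:5])=[CH2:3]>>C[N:1]([B:4](F)F)[CH2:3][CH2:5][C:9](c1ccc(F)cc1)=[CH2:6]`. On the left, N1 carries a methyl group and a double bond to the methylene end C3, and it bears the formal positive charge. B4, bonded to N1, carries two fluorine atoms, the formal negative charge and the methylene carbon C6. C6 is joined to C9, and C9 holds a para-fluorophenyl group and a double bond to the methylene end C5.

The step drawn here, read from left to right, is a transfer of the allyl group from boron to the imine carbon within the adduct of an allylborane with an imine, over a ring of six, giving an aminoborane.

What has to change? C5-C3 forms and C6-B4 breaks. C9-C6 rises to a double bond, while C5-C9 and N1-C3 each drop to a single bond. On the right, the formal charges on N1 and B4 are gone. That leaves several things to establish. How long are the bond being made and the bond being lost at the saddle point? How far has each one come? Where between the two ends does that point lie, and how much does reaching it cost?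

In the optimised transition state, the ring of six reacting atoms has the boat shape. The reactant has C6-B4 measuring 1.63 Å at the reactant end of the path. The saddle point has lengths of 2.09 Å for C5-C3 and 1.84 Å for C6-B4 at the transition state, and the product has C5-C3 measuring 1.54 Å at the product end of the path.

Lengths are one measure; what of the bonding itself? Bond orders are Wiberg bond orders in the IAO basis and charges are IAO charges, at B3LYP-D3(BJ)/def2-SVP. C5-C3 has covered 47% of the way to its product bond order at the transition state, and C6-B4 has covered 33% of the way to its product bond order. The two forming and breaking bonds have made 40% of their change in bond order on average. What of the other bonds in the ring? Within the allyl part, the transition state has C9-C6 with a bond order of 1.28 and C5-C9 with a bond order of 1.38. On the nitrogen side, it has N1-C3 with a bond order of 1.40 and B4-N1 with a bond order of 0.87.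

Which way does charge move at the two carbons that join? The imine carbon shows a charge of -0.05 e on C3 at the reactant end of the path and then a charge of -0.09 e on C3 at the transition state. The allyl end shows a charge of -0.34 e on C5 at the reactant end of the path and then a charge of -0.34 e on C5 at the transition state.

Where does this place the saddle point, and is there any stop on the way? The saddle point is early, and the path has a single stage.

Now the cost. Unless something else is named, barriers are counted from the minimum at the reactant end of the path and given in electronic energy, in the gas phase, at ωB97M-V/def2-TZVP//B3LYP-D3(BJ)/def2-SVP. For this step the calculation gives a barrier of 15.0 kcal/mol at ωB97M-V/def2-TZVP//B3LYP-D3(BJ)/def2-SVP in the gas phase, in electronic energy, above the minimum at the reactant end of the path.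

Does a surrounding medium alter the climb? The barrier, counted from the reactant at its lowest located minimum, rises by 1.4 kcal/mol on the way from the gas phase into the SMD (solvation model based on density) continuum model of toluene, at B3LYP-D3(BJ)/def2-SVP, in electronic energy. The barrier, counted from the reactant at its lowest located minimum, rises by 3.1 kcal/mol on the way from the gas phase into the SMD (solvation model based on density) continuum model of acetonitrile, at B3LYP-D3(BJ)/def2-SVP, in electronic energy.

And where does the step end? Its two ends are separated by a reaction energy of -25.4 kcal/mol at ωB97M-V/def2-TZVP//B3LYP-D3(BJ)/def2-SVP in the gas phase, in electronic energy, between the minima at the two ends of the path.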